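What happens when this thiopyran ring opens, how far is its barrier corrected from one kind of energy to the other, and what margin do I keep on a further step of the same class?

Begin with the drawing: `COC(OC)[C:2]1=[CH:4][CH2:5][S:8][CH:3]=[CH:7]1>>COC(OC)/[C:2]([CH:4]=[CH2:5])=[CH:7]/[CH:3]=[S:8]`. The reactant is a six-membered ring of five carbons and one sulfur, and it runs C2, C4, C5, S8, C3, C7. Its one substituent, a dimethoxymethyl group, stands on C2. C4 and C7 each carry one hydrogen. S8 is bound to two ring carbons: C5, a methylene group with two hydrogens, and C3, which bears one hydrogen. The ring holds two double bonds, C4-C2 and C7-C3, and the single bond C2-C7 joins them.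

The step drawn here, read from left to right, is a six-electron ring opening of a 2H-thiopyran, in which the bond from sulfur to the saturated ring carbon breaks, to an open-chain thiocarbonyl compound with a cis middle double bond.

S8-C5 breaks, and the ring is open at that point. The chain runs from C5 through C4, C2, C7 and C3 to S8. S8-C3 rises to a double bond, C5-C4 rises to a double bond and C2-C7 rises to a double bond. C4-C2 drops to a single bond, and C7-C3 drops to a single bond. In the product, C5 is the methylene end of a vinyl group on C2, and S8 is a terminal thiocarbonyl sulfur bound to C3 alone.

In this class one molecule passes through the saddle point; level, geometries and harmonic frequencies: B3LYP-D3(BJ)/def2-SVP; an ideal gas, 298.15 K, 1 atm; barriers count from the reactant at its lowest located minimum. A free energy of activation holds more than the electronic barrier: the changes in zero-point energy and thermal enthalpy, and the entropy change times minus the temperature. This step's barrier goes from 23.5 kcal/mol in electronic energy to 22.3 kcal/mol in free energy: by -1.2 kcal/mol. The median of the corrections over 290 counted steps of this class is -1.6 kcal/mol; between -2.0 kcal/mol and -1.2 kcal/mol lie four of five; the step told here lies at the upper end of that range. The class's lesson for a further step: electronic barrier less 1.6 kcal/mol for the barrier in free energy; a margin of 0.4 kcal/mol covered at least four in five counted steps. Tried on this step: 23.5 kcal/mol with 1.6 kcal/mol taken off comes to 21.9 kcal/mol; the calculation gives 22.3 kcal/mol: 0.4 kcal/mol off, inside the margin. B3LYP-D3(BJ)/def2-SVP puts this step's electronic barrier too low: on the same geometries ωB97M-V/def2-TZVP gives 31.4 kcal/mol.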